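The forecaster thought at once of a hydride moving within one molecule while a ring closes. The starting material is `CC(CC=O)=C(N)N`, written with labels as `C[C:9](C[CH:6]=O)=[C:2](N)N`. C9 and C2 share a double bond, C2 carries both amino groups, and the aldehyde carbon C6 hangs off C9 through one methylene group. In the product `C[C@@:9]1([CH:2](N)N)C[C:6]1=O` C9-C6 forms and closes a three-membered ring that keeps the carbonyl group at C6. C6-H6 breaks, C2-H6 forms, and C2-C9 drops to a single bond. The reacting atoms C6, H6, C2 and C9 make up a ring of four at the transition state.

The forecaster reasoned that the two amino groups would push electron density toward C9 and would let C2 take up the hydride. It expected this help to take something off the cost. Against that, the forecaster argued that closing a three-membered ketone ring should be expensive. It also expected the hydrogen to bridge two carbons across a tight four-membered arrangement, which should be an awkward geometry for a transfer. The forecaster held that the conjugation between the amino groups and the alkene would be given up as well. From all this it guessed its barrier. The forecaster judged that the product should lie above the starting material, so it expected a late transition state. In a late transition state the forecaster pictured H6 already close to C2. It expected the ring closure to be the last thing to finish, so that C9 and C6 should still stand visibly apart at the saddle point.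

Now to what the calculation gives, geometry before energy. The saddle point shows lengths of 1.52 Å for C2-H6 and 1.55 Å for C9-C6 and 1.40 Å for C6-H6 at the transition state. For reference, the calculation gives C6-H6 measuring 1.13 Å at the reactant end of the path, and the finished product has C2-H6 measuring 1.12 Å at the product end of the path and C9-C6 measuring 1.47 Å. A word on terms: by bond order is meant the Wiberg bond order in the IAO basis, by charge the IAO charge, at B3LYP-D3(BJ)/def2-SVP. On that scale, the bond order of C9-C6 at the transition state, 0.80, is larger than that of C2-H6, 0.38. In terms of progress, C9-C6 stands at 83% of its change in bond order at the transition state, while C2-H6 stands at 42% of its change in bond order. As for the sequence, along the path C9-C6 changes before C6-H6, and along the path C6-H6 and C2-H6 change together. So the forecaster's guess that the ring closure would come last does not hold. Overall, the path runs in one stage.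

Next the energies, and for these what follows is electronic energy at M06-2X/def2-TZVP on geometries from B3LYP-D3(BJ)/def2-SVP in the gas phase wherever nothing else is named, with each barrier counted from the minimum at the reactant end of the path. The calculation gives a barrier of 66.7 kcal/mol in electronic energy above the minimum at the reactant end of the path at M06-2X/def2-TZVP//B3LYP-D3(BJ)/def2-SVP in the gas phase. For the whole step it gives a reaction energy of 25.1 kcal/mol in electronic energy between the minima at the two ends of the path at M06-2X/def2-TZVP//B3LYP-D3(BJ)/def2-SVP in the gas phase.

That leaves the guesses, one at a time. On the height of the climb, the blind forecast of 48.0 kcal/mol for the barrier in electronic energy above the minimum at the reactant end of the path at M06-2X/def2-TZVP//B3LYP-D3(BJ)/def2-SVP in the gas phase came out 18.7 kcal/mol too low. On where the saddle point lies along the path, the blind forecast that the transition state would be late does not hold: the saddle point is central. On the hydrogen and its new partner, the blind forecast of 1.40 Å for C2-H6 at the transition state came out 0.12 Å too short, which counts as a hit. On the ring-closing bond, the forecast of 1.95 Å for C9-C6 came out 0.40 Å too long.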